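`O=C1CC[N+:8](=[CH2:1])[N-:3]1.CO[C:6]#[C:9]C`

What becomes of the barrier of this ring closure when one group on the alkyne carbon C6 is exchanged? The cyclic partner `[CH2:1]=[N+:8]1CCC(=O)[N-:3]1` carries a formal positive charge on N8 and a formal negative charge on N3, and it meets an alkyne. The methoxy member, with `CC#COC`, is drawn as `O=C1CC[N+:8](=[CH2:1])[N-:3]1.CO[C:6]#[C:9]C>>CO[C:6]1=[C:9](C)[CH2:1][N:8]2CCC(=O)[N:3]21`. The ethyl member takes `C[C:9]#[C:6]CC` as its alkyne and ends in `CC[C:6]1=[C:9](C)[CH2:1][N:8]2CCC(=O)[N:3]12`. Everything else in the two reactions is identical. Two bonds form: C1-C9 joins the methylene end to the methyl-bearing alkyne carbon, and N3-C6 joins the ring nitrogen to the carbon with the varied group. C1-N8 drops to a single bond, and C9-C6 goes from triple to double. The varied group therefore stands directly on an atom that gains a bond, and C9, the atom next to it, gains the other one.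

How high is the barrier in each member? Unless something else is named, barriers are counted from the separated molecules and given in electronic energy, in the gas phase, at ωB97M-V/def2-TZVP//B3LYP-D3(BJ)/def2-SVP. In the calculation, going from the ethyl member to the methoxy member lowers the barrier in electronic energy above the separated molecules at ωB97M-V/def2-TZVP//B3LYP-D3(BJ)/def2-SVP in the gas phase by 3.2 kcal/mol, from 11.3 kcal/mol to 8.1 kcal/mol.

The two transition states come next, bond by bond. The bond orders are of Wiberg's kind, in the IAO basis, at B3LYP-D3(BJ)/def2-SVP. Where on the path does each saddle point stand? The transition state is early in both members. Has N3-C6, the bond at the varied carbon, come equally far in both members, and how does C1-C9 compare? The two members are about the same in the mean share of their change in bond order that the two forming bonds have made, the share of its change in bond order that C1-C9 has made and the share of its change in bond order that N3-C6 has made, all at the transition state.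

How evenly do the two new bonds develop? The synchronicity at the transition state of the ethyl member, 0.75, is larger than that at the transition state of the methoxy member, 0.65. And where does the step end? The reaction energy in electronic energy between the separate, relaxed molecules of the two sides at ωB97M-V/def2-TZVP//B3LYP-D3(BJ)/def2-SVP in the gas phase for the ethyl member, -58.9 kcal/mol, is higher than that for the methoxy member, -66.2 kcal/mol.

The two barriers appear once more at the level of the geometry optimisation: the barrier in electronic energy above the separated molecules at B3LYP-D3(BJ)/def2-SVP in the gas phase for the ethyl member, 6.7 kcal/mol, is higher than that for the methoxy member, 2.5 kcal/mol.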